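`C1[N:4]([CH:7]=[O:2])[C@H:3]1[CH3:9]`

I start with the bonds. O2-H9 forms. C9-H9 breaks. C3-N4 breaks, and with it the three-membered ring of the reactant opens. That is the list I read off `C1[N:4]([CH:7]=[O:2])[C@H:3]1[CH3:9]>>C(/[N:4]=[CH:7]\[OH:2])[CH:3]=[CH2:9]`.

Now the rest of the bookkeeping. C9 is the methyl carbon on C3. It gives up H9. C9-C3 rises to a double bond. N4 carries the formyl carbon C7. N4-C7 rises to a double bond. C7-O2 drops to a single bond, and O2 ends up as a hydroxyl oxygen. I go from `C[C@H]1CN1C=O` to `C=CC/N=C\O`.

I trace the atoms that take part: O2, H9, C9, C3, N4, C7, and back to O2. At the saddle point these reacting atoms form a ring of six. I commit to that and move on.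

The saddle point and the minima on both sides were optimised at B3LYP-D3(BJ)/def2-SVP. The other levels are single points on those geometries. How high is the barrier at the level of the geometries? What does each of the other levels give? How much does the number move from level to level?

I need a convention before any energy: what follows is electronic energy at B3LYP-D3(BJ)/def2-SVP in the gas phase wherever nothing else is named, with each barrier counted from the minimum at the reactant end of the path.

The climb comes next. The calculation gives a 33.9 kcal/mol barrier in electronic energy above the minimum at the reactant end of the path at B3LYP-D3(BJ)/def2-SVP in the gas phase. I stay with the same basis set, and the calculation gives a 35.1 kcal/mol barrier in electronic energy above the minimum at the reactant end of the path at B3LYP/def2-SVP//B3LYP-D3(BJ)/def2-SVP in the gas phase. Then I turn to the remaining level, where the calculation gives a 36.7 kcal/mol barrier in electronic energy above the minimum at the reactant end of the path at ωB97M-V/def2-TZVP//B3LYP-D3(BJ)/def2-SVP in the gas phase.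

Now the two ends of the path. The calculation gives a reaction energy in electronic energy between the minima at the two ends of the path at B3LYP-D3(BJ)/def2-SVP in the gas phase that comes to 2.2 kcal/mol. Next the calculation gives a reaction energy in electronic energy between the minima at the two ends of the path at B3LYP/def2-SVP//B3LYP-D3(BJ)/def2-SVP in the gas phase that comes to 2.8 kcal/mol. Then the calculation gives a reaction energy in electronic energy between the minima at the two ends of the path at ωB97M-V/def2-TZVP//B3LYP-D3(BJ)/def2-SVP in the gas phase that comes to 1.1 kcal/mol.

Last, the shifts of the barrier, in the same order of levels. According to the calculation, set against B3LYP-D3(BJ)/def2-SVP, B3LYP/def2-SVP//B3LYP-D3(BJ)/def2-SVP raises the barrier, counted from the minimum at the reactant end of the path, by 1.2 kcal/mol, both in electronic energy in the gas phase. For the remaining level, set against B3LYP-D3(BJ)/def2-SVP, ωB97M-V/def2-TZVP//B3LYP-D3(BJ)/def2-SVP raises the barrier, counted from the minimum at the reactant end of the path, by 2.8 kcal/mol, both in electronic energy in the gas phase.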